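Only one group differs: an ethoxy group in `CCOc1cc2[c:2]([C:1](=[O:7])[O-:8])[n:5][o:9][c:10]2cc1F`, a formyl group in `O=Cc1cc2[c:2]([C:1](=[O:7])[O-:8])[n:5][o:9][c:10]2cc1F`. Everything else in the two anions is drawn alike: the fluorine, the fused five-membered ring with its nitrogen and oxygen, the carboxylate on C2. The ethoxy member reacts like this: `CCOc1cc2[c:2]([C:1](=[O:7])[O-:8])[n:5][o:9][c:10]2cc1F>>CCOc1cc([C:2]#[N:5])[c:10]([O-:9])cc1F.[C:1](=[O:7])=[O:8]`. The formyl member differs in that group alone. C1-C2 breaks and carbon dioxide leaves; N5-O9 breaks and the five-membered ring opens, leaving a cyano group on the benzene ring and an oxide on C10.

The varied group touches neither bond. It stands on the six-membered ring, on the carbon opposite C10, three ring bonds away from it. A sceptic needs three things settled here. Does a group placed there alter the barrier at all? If it does, by how much? And what differs between the two transition states?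

For the energies, the level is ωB97M-V/def2-TZVP//B3LYP-D3(BJ)/ma-def2-SVP (with p functions on hydrogen) in a conductor-like polarizable continuum model of acetonitrile, the energies are given in electronic energy and a barrier is counted from the reactant at its lowest located minimum, unless something else is named; the geometries were optimised in that medium too. Going from the formyl member to the ethoxy member raises the barrier in electronic energy above the reactant at its lowest located minimum at ωB97M-V/def2-TZVP//B3LYP-D3(BJ)/ma-def2-SVP (with p functions on hydrogen) in a conductor-like polarizable continuum model of acetonitrile by 5.7 kcal/mol, from 23.4 kcal/mol to 29.1 kcal/mol. Is that gap tied to one method? The barrier in electronic energy above the reactant at its lowest located minimum at B3LYP-D3(BJ)/ma-def2-SVP (with p functions on hydrogen) in a conductor-like polarizable continuum model of acetonitrile for the ethoxy member, 21.4 kcal/mol, is higher than that for the formyl member, 15.4 kcal/mol.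

A pair of barriers leaves the saddle points themselves open. For what comes now, by bond order is meant the Wiberg bond order in the IAO basis, by charge the IAO charge, at B3LYP-D3(BJ)/ma-def2-SVP (with p functions on hydrogen). Where on the path does each saddle point stand? The transition state is central in both members.

The oxygen of N5-O9 is bound to C10, the carbon opposite the varied group. The bond to test now is N5-O9. Has it come to a different point in the two members? The two members are about the same in the share of its change in bond order that N5-O9 has made, the charge on C1 and the charge on C2, all at the transition state.

That leaves C1-C2, the bond to the carboxylate carbon. How far has it come? The share of its change in bond order that C1-C2 has made at the transition state of the formyl member, 40%, is smaller than that at the transition state of the ethoxy member, 46%. Within each member, which of the two breaking bonds has come further? At the transition state of the ethoxy member, N5-O9 is further along than C1-C2, and at the transition state of the formyl member, N5-O9 is further along than C1-C2.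

Where does each step end, once carbon dioxide has left? The reaction energy in electronic energy between the separate, relaxed molecules of the two sides at ωB97M-V/def2-TZVP//B3LYP-D3(BJ)/ma-def2-SVP (with p functions on hydrogen) in a conductor-like polarizable continuum model of acetonitrile for the formyl member, -31.2 kcal/mol, is lower than that for the ethoxy member, -23.0 kcal/mol.

What charge do the two atoms of the breaking N5-O9 bond carry at the saddle point? At the nitrogen, the charge on N5 at the transition state of the formyl member, -0.18 e, is more positive than that at the transition state of the ethoxy member, -0.22 e. At the oxygen, the charge on O9 at the transition state of the formyl member, -0.45 e, is more positive than that at the transition state of the ethoxy member, -0.52 e.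

Does the charge on O9 go along with the barrier here?

In this pair the lower barrier in electronic energy above the reactant at its lowest located minimum at ωB97M-V/def2-TZVP//B3LYP-D3(BJ)/ma-def2-SVP (with p functions on hydrogen) in a conductor-like polarizable continuum model of acetonitrile goes with the less negative charge on O9 at the transition state.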